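Question: describe the step `C=C1[C@H:2]([O-:4])[C@H:6]([CH3:8])[N@H+:1]1C>>C=C([CH:2]([OH:4])[CH:6]=[CH2:8])[NH:1]C` from its structures, and say how its barrier moves when the saddle point and its minima, optimised at one level, are evaluated again at other levels.

Answer. The reactant `C=C1[C@H:2]([O-:4])[C@H:6]([CH3:8])[N@H+:1]1C` holds a ring of four atoms. N1 belongs to that ring, bears a methyl group and a hydrogen, and carries the positive formal charge. One neighbour of N1 in the ring is the carbon with the exocyclic methylene group; the other is C6. C6 bears the methyl group whose carbon is C8, and H8 is a hydrogen of that methyl group. C2 lies between C6 and the methylene-bearing carbon, and on C2 sits O4 with the negative formal charge.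

The product `C=C([CH:2]([OH:4])[CH:6]=[CH2:8])[NH:1]C` is an open chain and has no formal charges. Reading one structure against the other gives the changes. O4-H8 forms, which turns the oxide on C2 into a hydroxyl group. C8-H8 breaks. N1-C6 breaks, so the small ring opens and N1 is left as a neutral amine nitrogen. C6-C8 rises to a double bond, which gives the vinyl group next to C2. At the saddle point the reacting atoms form a ring of seven atoms.

The geometries of the saddle point and of the minima on both sides come from B3LYP-D3(BJ)/def2-SVP; every other level is a single point on them. Three things are open. What does the dispersion term do to the barrier? How does the barrier respond to each of the two other levels? How high is it at each level?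

The convention comes before any energy: what follows is electronic energy at B3LYP-D3(BJ)/def2-SVP in the gas phase wherever nothing else is named, with each barrier counted from the minimum at the reactant end of the path.

On the dispersion term, at B3LYP-D3(BJ)/def2-SVP, in electronic energy, the D3(BJ) dispersion term moves the barrier, counted from the minimum at the reactant end of the path, by 0.1 kcal/mol, which counts as about the same. Next, in electronic energy in the gas phase, the change from B3LYP-D3(BJ)/def2-SVP to M06-2X/def2-TZVP//B3LYP-D3(BJ)/def2-SVP raises the barrier, counted from the minimum at the reactant end of the path, by 2.0 kcal/mol. For the remaining level, in electronic energy in the gas phase, the change from B3LYP-D3(BJ)/def2-SVP to ωB97M-V/def2-TZVP//B3LYP-D3(BJ)/def2-SVP raises the barrier, counted from the minimum at the reactant end of the path, by 1.5 kcal/mol.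

Now the barriers themselves, in the same order of levels: the barrier in electronic energy above the minimum at the reactant end of the path in the gas phase, always with the saddle point and the minima on both sides as optimised at B3LYP-D3(BJ)/def2-SVP, comes to 17.2 kcal/mol at B3LYP-D3(BJ)/def2-SVP, 17.2 kcal/mol at B3LYP/def2-SVP, 19.1 kcal/mol at M06-2X/def2-TZVP and 18.6 kcal/mol at ωB97M-V/def2-TZVP.

What remains is the energy of the whole step from ring to open chain. At the geometry's own level the computed value is a -47.6 kcal/mol reaction energy in electronic energy between the minima at the two ends of the path at B3LYP-D3(BJ)/def2-SVP in the gas phase. With the dispersion term left out, the step has a -48.5 kcal/mol reaction energy in electronic energy between the minima at the two ends of the path at B3LYP/def2-SVP//B3LYP-D3(BJ)/def2-SVP in the gas phase. The next level yields a -47.5 kcal/mol reaction energy in electronic energy between the minima at the two ends of the path at M06-2X/def2-TZVP//B3LYP-D3(BJ)/def2-SVP in the gas phase. The last single points give a -45.8 kcal/mol reaction energy in electronic energy between the minima at the two ends of the path at ωB97M-V/def2-TZVP//B3LYP-D3(BJ)/def2-SVP in the gas phase.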